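In `N#CC[N:7]=[N+:6]=[N-:8].C1C[CH:2]=[C:3](C2OCCO2)C1>>N#CC[N:7]1[N:6]=[N:8][C@H:2]2CCC[C@@:3]12C1OCCO1`, the cyanomethyl group sits on the azide nitrogen N7, with N6 in the centre of the azide and N8 at its free end. On the alkene side, a dioxolane ring sits on C3 of the cyclopentene, and its neighbour C2 bears one hydrogen. The step drawn here, read from left to right, is a 1,3-dipolar cycloaddition of an azide to an alkene. Two bonds form, N7-C3 and N8-C2, and these close a new ring of five atoms on the carbocycle. C3-C2 and N7-N6 each drop to a single bond.

The forecaster reasoned that the frontier orbitals of the two partners were weakly biased. It expected the cyanomethyl group to help only slightly. It expected the electronic match with the alkene to be weak. It expected a further rise in the barrier from the substituents gathering at C3. For the overall energy, the forecaster reasoned that two new single bonds would replace one carbon-carbon pi bond and part of the azide pi system. It expected a clearly favourable balance that the new fused ring and the quaternary C3 would temper.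

For the energies that come next, unless something else is named, barriers are counted from the separated molecules and given in electronic energy, in the gas phase, at ωB97M-V/def2-TZVP//B3LYP-D3(BJ)/def2-SVP. On the height of the climb, the blind forecast of 22.0 kcal/mol for the barrier in electronic energy above the separated molecules at ωB97M-V/def2-TZVP//B3LYP-D3(BJ)/def2-SVP in the gas phase was 9.0 kcal/mol too high. The bare electronic energy of the saddle point gives a barrier of 13.0 kcal/mol at ωB97M-V/def2-TZVP//B3LYP-D3(BJ)/def2-SVP in the gas phase, in electronic energy, above the separated molecules.

Zero-point energy is the vibrational energy that a molecule keeps even at absolute zero. With that term included, the calculation has a barrier of 14.2 kcal/mol at ωB97M-V/def2-TZVP//B3LYP-D3(BJ)/def2-SVP in the gas phase, in electronic energy with zero-point energy, above the separated molecules. Enthalpy comes next, with a barrier of 13.6 kcal/mol at ωB97M-V/def2-TZVP//B3LYP-D3(BJ)/def2-SVP in the gas phase, in enthalpy, above the separated molecules. The harmonic treatment of free energy brings a barrier of 28.5 kcal/mol at ωB97M-V/def2-TZVP//B3LYP-D3(BJ)/def2-SVP in the gas phase, in free energy (harmonic, 1 atm), above the separated molecules. A change of standard state gives a barrier of 26.6 kcal/mol at ωB97M-V/def2-TZVP//B3LYP-D3(BJ)/def2-SVP in the gas phase, in free energy (harmonic, 1 M), above the separated molecules. Treating the low modes after Grimme gives a barrier of 28.6 kcal/mol at ωB97M-V/def2-TZVP//B3LYP-D3(BJ)/def2-SVP in the gas phase, in free energy (low modes after Grimme, 1 atm), above the separated molecules. Its counterpart for the other standard state is a barrier of 26.7 kcal/mol at ωB97M-V/def2-TZVP//B3LYP-D3(BJ)/def2-SVP in the gas phase, in free energy (low modes after Grimme, 1 M), above the separated molecules.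

The starting point of the count is a separate choice. The two partners also form a complex, and from that minimum the calculation has a barrier of 20.7 kcal/mol at ωB97M-V/def2-TZVP//B3LYP-D3(BJ)/def2-SVP in the gas phase, in electronic energy, above the complex of the two partners. The same complex, in harmonic free energy, gives a barrier of 25.3 kcal/mol at ωB97M-V/def2-TZVP//B3LYP-D3(BJ)/def2-SVP in the gas phase, in free energy (harmonic, 1 atm), above the complex of the two partners. Counted from the complex of the two partners the barrier in electronic energy at B3LYP-D3(BJ)/def2-SVP in the gas phase is 10.9 kcal/mol higher than counted from the separated molecules. One caution: in a basis of this size each partner borrows the other's basis functions once the two are close, which lowers the complex and the transition state by a few kcal/mol against the separated molecules (basis-set superposition).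

The path ends in the fused product. Its two end minima show a reaction energy of -31.7 kcal/mol at ωB97M-V/def2-TZVP//B3LYP-D3(BJ)/def2-SVP in the gas phase, in electronic energy, between the minima at the two ends of the path. The geometry level gives a reaction energy of -27.2 kcal/mol at B3LYP-D3(BJ)/def2-SVP in the gas phase, in electronic energy, between the minima at the two ends of the path. The two sides of the equation show a reaction energy of -40.5 kcal/mol at ωB97M-V/def2-TZVP//B3LYP-D3(BJ)/def2-SVP in the gas phase, in electronic energy, between the separate, relaxed molecules of the two sides. The blind forecast of -26.0 kcal/mol for the reaction energy in electronic energy between the separate, relaxed molecules of the two sides at ωB97M-V/def2-TZVP//B3LYP-D3(BJ)/def2-SVP in the gas phase was 14.5 kcal/mol too high.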